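`C[N+:9](=[CH2:3])[N-:5]C(=O)C(F)(F)F.C1CC1[CH:2]=[CH2:1]`

I start with the atoms that react. C3 is a methylene end, double-bonded to N9. N9 carries a methyl group and the formal plus charge. N5 is bonded to N9, carries the formal minus charge and bears the trifluoroacetyl group. That makes C3, N9 and N5 a chain of three atoms. Now the other partner. C1 is a terminal methylene carbon. C2 is its neighbour, and C2 bears the cyclopropyl group. I write the step down: `C[N+:9](=[CH2:3])[N-:5]C(=O)C(F)(F)F.C1CC1[CH:2]=[CH2:1]>>C[N:9]1[CH2:3][C@H:2](C2CC2)[CH2:1][N:5]1C(=O)C(F)(F)F`. As drawn, from left to right, this step is a 1,3-dipolar cycloaddition of an azomethine imine to an alkene.

Now the bonds, one by one. C3-C2 forms, so the methylene end of the chain joins the substituted alkene carbon. N5-C1 forms, so the nitrogen with the acyl group joins the terminal carbon. C3-N9 drops to a single bond. C2-C1 drops to a single bond. I count the ring in the product as drawn: it has five members, with the two nitrogens side by side. The three-membered ring stays as drawn. Both formal charges are gone on the right-hand side. I settle that and move on. The path in the calculation runs through the exo transition state, with cyclopropyl as the reference group.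

Energies and bond orders come next, so I fix the terms. For everything below, unless the sentence names something else, read every energy as electronic energy at B3LYP-D3(BJ)/def2-SVP in the gas phase and every barrier as measured from the complex of the two partners. Likewise, by bond order is meant the Wiberg bond order in the IAO basis, by charge the IAO charge.

I look at the pairs C3 and C2, N5 and C1. 2% of the way along the stretch of the path in which the bonds change, the electronic energy at B3LYP-D3(BJ)/def2-SVP in the gas phase lies 4.3 kcal/mol above the complex of the two partners; C3-C2 measures 2.87 Å (bond order 0.05), N5-C1 measures 2.66 Å (0.05).

Where does the transition state lie? The transition state is reached at 48% of the stretch of the path in which the bonds change. I go back to C3-C2 and N5-C1 at that spot. 48% of the way along the stretch of the path in which the bonds change, the electronic energy at B3LYP-D3(BJ)/def2-SVP in the gas phase lies 10.8 kcal/mol above the complex of the two partners; C3-C2 measures 2.21 Å (bond order 0.36), N5-C1 measures 2.27 Å (0.28).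

From the point at 48% of that stretch the energy has 48.1 kcal/mol yet to fall to the minimum at the product end of the path. The step has a -37.3 kcal/mol reaction energy at B3LYP-D3(BJ)/def2-SVP in the gas phase, in electronic energy, between the minima at the two ends of the path.

How high is the climb? The calculation gives a barrier of 10.8 kcal/mol at B3LYP-D3(BJ)/def2-SVP in the gas phase, in electronic energy, above the complex of the two partners. The same transition state carries a barrier of 14.6 kcal/mol at ωB97M-V/def2-TZVP//B3LYP-D3(BJ)/def2-SVP in the gas phase, in electronic energy, above the complex of the two partners.

How far have the two forming bonds come at the transition state? Early or late is judged here by the bond orders: on average the two forming bonds have come 33% of their way at the transition state (early under 40%, late over 60%), which makes it early; the place on the way, in per cent of the stretch, is a second measure. I note one thing about the path: the path has a single stage.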